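Study notes on one step, structures up top: `N1C(N(C)[C@]2(C3CC[N:9](CC3)C2)C1)=O.[CH2:3](C(NC)=O)[Cl:1]>>CNC(=O)[CH2:3][N@+:9]12CC[C@H](CC1)[C@@]1(CNC(=O)N1C)C2.[Cl-:1]`.

The forecaster thought about charge at once: two neutral partners should give an ammonium cation and a chloride anion. It reasoned that nothing around the pair would ease those separating charges. That alone should make the climb a serious one. The forecaster argued that the tied-back alkyl groups of the cage would leave the lone pair on N9 exposed and make it a strong, compact nucleophile. C3 would also get help from the neighbouring amide, which the forecaster mistakenly thought should ease a partly cationic carbon at the saddle point; bonded through its carbonyl carbon, the amide is an electron acceptor and does not help in that way. The amide hydrogen might turn toward the departing chloride and hold it there. Against this the two partners should cling to each other beforehand, and giving up that contact should cost energy. The forecaster judged that these opposing points would balance at one figure for the barrier. For the geometry it expected N9-C3 to be longer than its final length. C3-Cl1 should be clearly stretched, and the forecaster inferred ionic character from that stretch.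

Now to the computed picture.

The change drawn is a substitution of halide by a tertiary amine.

The source of both energies and geometries is OrbMol v2 (a neural network potential).

The measure is gas-phase electronic energy, from the two partners' complex, save where noted.

Height comes next. The calculation arrives at a barrier that comes to 27.5 kcal/mol. A single initial conformer lies behind the barrier.

The blind forecast of 20.0 kcal/mol for the barrier proved 7.5 kcal/mol too low.

Back to the drawn structures for the geometry. N9 is the tertiary nitrogen of the cage, bonded to three carbons, and C3 is the methylene carbon that carries Cl1 beside the amide carbonyl. N9-C3 forms and C3-Cl1 breaks in this step. In the product N9 bears a formal positive charge and Cl1 is a chloride anion.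

GFN2-xTB gave both the charges and the Wiberg bond orders.

The computed saddle point has an angle N9-C3-Cl1 of 171° in the transition state.

Now the forming bond. The product picture gives N9-C3 measuring 1.50 Å at the path's end. At the saddle point there is a bond order of 0.36 for N9-C3 at the saddle, with an N9-C3 length of 2.01 Å in the transition state.

The guess of 2.05 Å for N9-C3 turned out 0.04 Å too long.

Then the breaking bond. The reactant picture gives C3-Cl1 of length 1.79 Å at the start of the path. The saddle point carries a bond order of 0.50 for C3-Cl1 in the transition structure, with C3-Cl1 measuring 2.31 Å at the saddle.

The forecast of 2.35 Å for C3-Cl1 lay 0.04 Å too long. The potential was trained to match ωB97M-V/def2-TZVPD.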